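What is the barrier of the step `[CH2:9]=[N+:7]=[N-:3].Clc1ccccc1C[C:1]#[CH:6]>>Clc1ccccc1C[C:1]1=[CH:6][N:3]=[N:7][CH2:9]1`, and what value does it take in each kind of energy?

Two bonds have to be made, C9-C1 and N3-C6. C9-N7 drops to a single bond, and C1-C6 goes from the triple bond of the alkyne to the double bond of the ring. Nothing is drawn as cut: both molecules stay whole and join into one ring of five atoms, C1, C6, N3, N7 and C9. N3 and N7 stay joined to each other, C9 keeps its two hydrogens, C6 keeps its one, and C1 keeps the methylene link to the chlorinated benzene ring. As drawn, from left to right, this step is a 1,3-dipolar cycloaddition of a diazo compound to an alkyne.

Two molecules have to reach one saddle point. How high does that point lie above the separated molecules? What becomes of the height once zero-point energy is added, then enthalpy, then free energy, and what do the treatment of low modes and the standard state do to it?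

The starting value needs a convention. Energies are given in electronic energy at ωB97M-V/def2-TZVP//B3LYP-D3(BJ)/def2-SVP in the gas phase and a barrier is counted from the separated molecules, unless something else is named. On that footing the calculation gives a barrier that comes to 17.5 kcal/mol above the separated molecules, in electronic energy at ωB97M-V/def2-TZVP//B3LYP-D3(BJ)/def2-SVP in the gas phase.

The next kind of energy counts the zero-point vibrations of the molecules and of the saddle point. With that term the step has a barrier that comes to 19.2 kcal/mol above the separated molecules, in electronic energy with zero-point energy at ωB97M-V/def2-TZVP//B3LYP-D3(BJ)/def2-SVP in the gas phase. The barrier, counted from the separated molecules, rises by 1.7 kcal/mol when electronic energy with zero-point energy takes the place of electronic energy at B3LYP-D3(BJ)/def2-SVP in the gas phase.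

Enthalpy is next in line. For this kind of energy the step shows a barrier that comes to 18.4 kcal/mol above the separated molecules, in enthalpy at ωB97M-V/def2-TZVP//B3LYP-D3(BJ)/def2-SVP in the gas phase. The barrier, counted from the separated molecules, moves by 0.9 kcal/mol when enthalpy takes the place of electronic energy at B3LYP-D3(BJ)/def2-SVP in the gas phase: the two values count as about the same.

Free energy follows, at the start in its plain harmonic form. In that form the step has a barrier that comes to 30.3 kcal/mol above the separated molecules, in free energy (harmonic, 1 atm) at ωB97M-V/def2-TZVP//B3LYP-D3(BJ)/def2-SVP in the gas phase. The barrier, counted from the separated molecules, rises by 12.8 kcal/mol when free energy (harmonic, 1 atm) takes the place of electronic energy at B3LYP-D3(BJ)/def2-SVP in the gas phase.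

What value stands once the low modes get a treatment of their own? That treatment gives a barrier that comes to 31.2 kcal/mol above the separated molecules, in free energy (low modes after Grimme, 1 atm) at ωB97M-V/def2-TZVP//B3LYP-D3(BJ)/def2-SVP in the gas phase. The barrier, counted from the separated molecules, rises by 13.7 kcal/mol when free energy (low modes after Grimme, 1 atm) takes the place of electronic energy at B3LYP-D3(BJ)/def2-SVP in the gas phase.

The standard state is the last thing to vary. The standard state of a free energy for a dissolved substance is the reference concentration to which that free energy refers, a fixed amount of substance per volume. Moved to that reference, the harmonic form gives a barrier that comes to 28.5 kcal/mol above the separated molecules, in free energy (harmonic, 1 M) at ωB97M-V/def2-TZVP//B3LYP-D3(BJ)/def2-SVP in the gas phase. The barrier, counted from the separated molecules, rises by 11.0 kcal/mol when free energy (harmonic, 1 M) takes the place of electronic energy at B3LYP-D3(BJ)/def2-SVP in the gas phase. With the low modes treated apart once again, the step has a barrier that comes to 29.3 kcal/mol above the separated molecules, in free energy (low modes after Grimme, 1 M) at ωB97M-V/def2-TZVP//B3LYP-D3(BJ)/def2-SVP in the gas phase. The barrier, counted from the separated molecules, rises by 11.8 kcal/mol when free energy (low modes after Grimme, 1 M) takes the place of electronic energy at B3LYP-D3(BJ)/def2-SVP in the gas phase.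

Where does the step lead? The two molecules end as the ring `Clc1ccccc1CC1=CN=NC1`. The step has a -53.7 kcal/mol reaction energy between the minima at the two ends of the path, in electronic energy at ωB97M-V/def2-TZVP//B3LYP-D3(BJ)/def2-SVP in the gas phase. The same step shows a -51.0 kcal/mol reaction energy between the minima at the two ends of the path, in electronic energy at B3LYP-D3(BJ)/def2-SVP in the gas phase.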